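One bond has to be made in `CS(=O)(=O)[C-:3]([N+:9](C)=[CH2:2])[C:1](C1CCC1)=[O:4]>>CS(=O)(=O)[C:3]1=[C:1](C2CCC2)[O:4][CH2:2][N:9]1C`, and that bond is C2-O4. None has to be broken outright. Around the new bond the drawing shifts: N9-C2 drops to a single bond, C1-O4 drops to a single bond, and C3-C1 rises to a double bond. The step drawn here, read from left to right, is a ring closure of an acyl azomethine ylide to a 4-oxazoline.

Take the left-hand structure atom by atom. C3 carries the formal negative charge and holds three groups: the methylsulfonyl group, N9 and the carbonyl carbon C1. N9 carries the formal positive charge, with a methyl group and the methylene end C2 on it. C1 holds O4 and a cyclobutyl ring. So O4 and C2 are the two ends of a chain that runs through C1, C3 and N9, and joining those ends closes a ring. The ring drawn on the right has five members: one oxygen, one nitrogen and three carbons. Neither formal charge is left in that structure. The sulfonyl group and the cyclobutyl ring stay where they are, on C3 and C1.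

What the drawing leaves open is what energy this closure takes and what it gives back. Here the level is B3LYP-D3(BJ)/def2-SVP in the gas phase, energies are told in electronic energy and a barrier is measured from the minimum at the reactant end of the path, save where something else is named. The charges are IAO charges and the bond orders are of Wiberg's kind, in the IAO basis. The atoms to watch are O4 and C2.

Where does the transition state lie? 46% of the stretch of the path in which the bonds change lies before the transition state. Look at C2-O4 there: at 46% of the stretch of the path in which the bonds change, the electronic energy at B3LYP-D3(BJ)/def2-SVP in the gas phase is 2.6 kcal/mol above the minimum at the reactant end of the path, with C2-O4 at 2.05 Å (bond order 0.35).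

What barrier does the step have, then? The calculation gives a barrier that comes to 2.6 kcal/mol above the minimum at the reactant end of the path, in electronic energy at B3LYP-D3(BJ)/def2-SVP in the gas phase. Beside it stands a barrier that comes to 1.0 kcal/mol above the minimum at the reactant end of the path, in electronic energy at ωB97M-V/def2-TZVP//B3LYP-D3(BJ)/def2-SVP in the gas phase.

How far has the forming bond come at the saddle point? Early or late is judged here by the bond order: the forming bond has come 32% of its way at the transition state (early under 40%, late over 60%), which makes it early; the place on the way, in per cent of the stretch, is a second measure. The path runs in one stage.

Where on the path is C2-O4 at the midpoint of its change? C2-O4 reaches half of its change at 61% of the stretch of the path in which the bonds change.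

Then C2-O4 once more: at 98% of the stretch of the path in which the bonds change, the electronic energy at B3LYP-D3(BJ)/def2-SVP in the gas phase is 7.4 kcal/mol below the minimum at the reactant end of the path, with C2-O4 at 1.51 Å (bond order 0.85). At 98% of that stretch the path is not yet at its end: the energy there lies 4.0 kcal/mol above the minimum at the product end of the path. The step has a reaction energy that comes to -11.4 kcal/mol between the minima at the two ends of the path, in electronic energy at B3LYP-D3(BJ)/def2-SVP in the gas phase.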